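How far along its path does the saddle point of this step lie, and does that go with the other steps of its class?

Let us start at the reactant end of the path, where every bond is still as drawn, and read the structures slowly. The whole step is `CC(C)=[C:2]1[O:8][C:4](=O)[C@H:5]1c1ncco1>>CC(C)=[C:2]=[O:8].O=[C:4]=[CH:5]c1ncco1`. As drawn, from left to right, this step is a [2+2] cycloreversion of a 4-alkylidene beta-lactone to two ketenes.

Take the reactant, `CC(C)=[C:2]1[O:8][C:4](=O)[C@H:5]1c1ncco1`, on its own. It is built around a four-membered ring. Walk round that ring and you meet C2, O8, C4 and C5, and then you are back at C2. Now go through those atoms one at a time and see what each one carries. C2 has a double bond to a carbon outside the ring, and that carbon bears two methyl groups, so C2 carries an isopropylidene group. O8 is the ring oxygen, joined to C2 on one side and to C4 on the other, and it bears nothing further. C4 is a carbonyl carbon, with a double bond to an oxygen outside the ring. C5 carries one hydrogen and an oxazole ring, and it is a stereocentre as drawn. The oxazole is a five-membered ring with one nitrogen and one oxygen, attached to C5 through the carbon that stands between those two heteroatoms.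

Next, read the labels across the arrow. C5-C2 breaks. C4-O8 breaks. These two ring bonds share no atom, so the ring falls into two pieces of two atoms each. The other two ring bonds remain, and each of them changes its order. O8-C2 rises to a double bond. C5-C4 rises to a double bond.

Now look at what each fragment has become. In `CC(C)=[C:2]=[O:8]`, C2 stands between O8 and the carbon with the two methyl groups, so the old ring oxygen is now the ketene oxygen. In `O=[C:4]=[CH:5]c1ncco1`, C4 stands between its carbonyl oxygen and C5, and C5 keeps its hydrogen and its oxazole ring. The stereocentre at C5 is gone in this drawn product.

So one step takes us from the ring at one end of the path to the pair of ketenes at the other, and two bonds break on the way. What we want to know is how far they have come at the saddle point.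

A bond's progress is the share made of its change in Wiberg bond order from end to end of the path; the energies, electronic, in the gas phase, at B3LYP-D3(BJ)/def2-SVP, count from the minimum at the reactant end of the path. 55.4 kcal/mol is the barrier, +22.7 kcal/mol the reaction energy. The saddle point has C5-C2 at 1.64 Å (bond order 0.72) and C4-O8 at 2.42 Å (bond order 0.16). The 53 steps of its class, computed alike, have a median of 57% for how far the two breaking bonds have come at the saddle point, and eight of ten lie between 54% and 62%; here it is 55% on the mean: this step lies at the lower edge of that span, within a point of its end. Halved at the median of their reaction energies, +24.5 kcal/mol, these steps show a median of 60% at the saddle points of the less uphill half and of 56% in the other half: in this class the bonds have come further at the saddle points of the less uphill steps; this step is of the less uphill half. Three classes computed alike, in the order of their median reaction energies, each with that median and with the median of how far the bonds have come at its saddle points: 39 steps of the kind a 1,3-dipolar cycloaddition of a nitrile imine to an imine: -52.4 kcal/mol, 21%; 103 steps of the kind a Wolff rearrangement: -23.2 kcal/mol, 40%; this step's own class, 53 steps: +24.5 kcal/mol, 57%. Of every 100 steps of this step's class 0 have the bond in C5-C2's place further along at the saddle point, 98 the one in C4-O8's place, and in 2 the two are level or no call can be made; in this step C4-O8 is the further along. Eight of ten or more of the steps of this step's class keep within 5 points of its median; allow for as much on a next step of the class. At the more reliable ωB97M-V/def2-TZVP the median reaction energy for the Wolff rearrangement would be about -33 kcal/mol in place of -23.2 kcal/mol.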